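`C[C:9](C)(/[CH:7]=[CH:4]/C=O)[S:3][C:2]#[N:6]`

Two methyl groups sit on C9, which also carries S3 of the thiocyanate unit, and an aldehyde group sits on C4, the other end of the C7-C4 double bond: `C[C:9](C)(/[CH:7]=[CH:4]/C=O)[S:3][C:2]#[N:6]>>C[C:9](C)=[CH:7][C@@H:4](C=O)[N:6]=[C:2]=[S:3]`. The step drawn here, read from left to right, is a [3,3]-sigmatropic rearrangement of an allylic cyanate or thiocyanate to an isocyanate or isothiocyanate. As drawn, N6-C4 forms and S3-C9 breaks, while C9-C7 rises to a double bond, C7-C4 drops to a single bond, C2-N6 drops from a triple to a double bond and C2-S3 rises to a double bond. At the transition state the reacting atoms form a ring of six atoms: C9, C7, C4, N6, C2 and S3. This path is s-cis: the oxygen of the carbonyl group on C4 lies on the same side of its bond to C4 as the double bond C7-C4. From the structures alone, the shift should separate charge at the saddle point, with positive character on the allyl fragment and negative character on the sulfur-carbon-nitrogen fragment. The forecaster reasoned that the two methyl groups on C9 would stabilize that positive character and lower the barrier. The aldehyde on C4 should withdraw electrons from the allyl unit and oppose the shift. The forecaster thought the s-cis carbonyl would add mild repulsion near the incoming nitrogen. The forecaster judged the isothiocyanate linkage to be intrinsically the more stable one. The alkene should also gain a substituent, going from disubstituted to trisubstituted. Conjugation between the alkene and the aldehyde would be lost, but the forecaster thought the gains would outweigh that loss. The forecaster concluded that the step should run downhill.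

How high is the climb to the six-membered ring? Unless something else is named, barriers are counted from the reactant at its lowest located minimum and given in electronic energy, in the gas phase, at ωB97M-V/def2-TZVP//B3LYP-D3(BJ)/def2-SVP. The calculation finds a barrier that comes to 26.2 kcal/mol above the reactant at its lowest located minimum, in electronic energy at ωB97M-V/def2-TZVP//B3LYP-D3(BJ)/def2-SVP in the gas phase. The blind forecast of 24.0 kcal/mol for the barrier in electronic energy above the reactant at its lowest located minimum at ωB97M-V/def2-TZVP//B3LYP-D3(BJ)/def2-SVP in the gas phase was 2.2 kcal/mol too low. The same saddle point carries several numbers. On the geometries optimised at B3LYP-D3(BJ)/def2-SVP, the saddle point's and those of the minima on both sides, the barrier in electronic energy above the reactant at its lowest located minimum in the gas phase comes to 15.8 kcal/mol at B3LYP-D3(BJ)/def2-SVP, 25.2 kcal/mol at M06-2X/6-311+G(d,p), 19.4 kcal/mol at PBE0-D3(BJ)/def2-SVP, 24.5 kcal/mol at ωB97X-D/6-311+G(d,p) and 26.2 kcal/mol at ωB97M-V/def2-TZVP. Each of the other levels can be set against the one used for the geometry. With B3LYP-D3(BJ)/def2-SVP as the reference, PBE0-D3(BJ)/def2-SVP//B3LYP-D3(BJ)/def2-SVP gives a barrier, counted from the reactant at its lowest located minimum, that is 3.6 kcal/mol higher, in electronic energy in the gas phase. Likewise, with B3LYP-D3(BJ)/def2-SVP as the reference, M06-2X/6-311+G(d,p)//B3LYP-D3(BJ)/def2-SVP gives a barrier, counted from the reactant at its lowest located minimum, that is 9.4 kcal/mol higher, in electronic energy in the gas phase. In the same way, with B3LYP-D3(BJ)/def2-SVP as the reference, ωB97X-D/6-311+G(d,p)//B3LYP-D3(BJ)/def2-SVP gives a barrier, counted from the reactant at its lowest located minimum, that is 8.7 kcal/mol higher, in electronic energy in the gas phase.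

The step leads to `C[C:9](C)=[CH:7][C@@H:4](C=O)[N:6]=[C:2]=[S:3]`, an isothiocyanate with its double bond between C9 and C7. The path ends with a -1.1 kcal/mol reaction energy between the minima at the two ends of the path, in electronic energy at ωB97M-V/def2-TZVP//B3LYP-D3(BJ)/def2-SVP in the gas phase. The same path has a -7.6 kcal/mol reaction energy between the minima at the two ends of the path, in electronic energy at B3LYP-D3(BJ)/def2-SVP in the gas phase. The step also carries a -0.6 kcal/mol reaction energy between the reactant and the product, each at its lowest located minimum, in electronic energy at ωB97M-V/def2-TZVP//B3LYP-D3(BJ)/def2-SVP in the gas phase. The blind forecast of -7.0 kcal/mol for the reaction energy in electronic energy between the reactant and the product, each at its lowest located minimum at ωB97M-V/def2-TZVP//B3LYP-D3(BJ)/def2-SVP in the gas phase was 6.4 kcal/mol too low.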